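`C=C/[CH:9]=[N+:4](/C)[O-:2].CO/[CH:5]=[CH:1]/C>>C=C[C@H:9]1[N:4](C)[O:2][C@@H:5](OC)[C@@H:1]1C`

`C=C/[CH:9]=[N+:4](/C)[O-:2].C/[CH:1]=[CH:5]/CO>>C=C[C@H:9]1[N:4](C)[O:2][C@@H:5](CO)[C@@H:1]1C`

One class holds both reactions shown: taken from left to right as drawn, either one is a 1,3-dipolar cycloaddition of a nitrone to an alkene.

Both reactions start from the same nitrone: C9 carries a vinyl group and is double-bonded to N4, N4 carries a methyl group and a formal positive charge, and O2, on N4, carries a formal negative charge. Both alkene partners have a C1-C5 double bond with a methyl group on C1. On the right-hand side of each reaction stands one product, a five-membered ring that runs N4, O2, C5, C1, C9 and back to N4. That ring has two bonds the left-hand side lacks: C9-C1 forms and O2-C5 forms. C9-N4 drops to a single bond, C1-C5 drops to a single bond, and the formal charges on N4 and O2 are gone.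

The one group that changes sits directly on C5, an atom whose bonds change, and it stays there on both sides. In the methoxy member, that group is a methoxy group, joined to C5 through its oxygen; on the right-hand side, C5 thus carries two oxygens, O2 and the methoxy oxygen. In the hydroxymethyl member, it is a hydroxymethyl group, joined to C5 through its carbon.

The structures of reactants and products were optimised once, at B3LYP-D3(BJ)/def2-SVP, and both levels use them; right-hand side less left-hand side, taken between the separate, relaxed molecules of the two sides: that is either member's reaction energy; which member has the lower, that is the more negative, reaction energy is said only for differences above 1.0 kcal/mol; neither the kind of energy nor the medium changes: each number is an electronic reaction energy in the gas phase. The methoxy member's reaction energy at B3LYP-D3(BJ)/def2-SVP amounts to -28.4 kcal/mol, the hydroxymethyl member's to -30.2 kcal/mol: the hydroxymethyl member is lower in reaction energy by 1.8 kcal/mol. Taken at B3LYP-D3(BJ)/def2-TZVP, the reaction energy is -21.9 kcal/mol in the methoxy member's case and -22.2 kcal/mol in the hydroxymethyl member's; neither is named as the lower, since 0.3 kcal/mol is too close to call. Run the hydroxymethyl member's reaction forwards and the methoxy member's backwards, on paper: the energy of that exchange is the hydroxymethyl member's reaction energy less the methoxy member's. Between B3LYP-D3(BJ)/def2-SVP and B3LYP-D3(BJ)/def2-TZVP the shifts in reaction energy are +6.5 kcal/mol for the methoxy member, +8.0 kcal/mol for the hydroxymethyl member; that takes the difference from -1.8 kcal/mol to -0.3 kcal/mol: a change of 1.5 kcal/mol. Within the class (542 counted pairs from 654 reactions), the median shift of a reaction energy is 7.4 kcal/mol in size, the median change of a difference 0.6 kcal/mol; eight in ten differences change by 1.2 kcal/mol or less; of 389 pairs with a lower member at B3LYP-D3(BJ)/def2-SVP, that member is still the lower at B3LYP-D3(BJ)/def2-TZVP in 358, the other one in none, and the call is too close in 31; this pair was itself counted for the class. Given a further pair from this class, carry the difference at B3LYP-D3(BJ)/def2-SVP over unchanged; eight times out of ten the difference at B3LYP-D3(BJ)/def2-TZVP lies within 1.2 kcal/mol of that; the lower member stays the lower in 358 of 389 pairs that can be ranked; for a single reaction energy the median shift is 7.4 kcal/mol: at least twice a difference's 0.6 kcal/mol; agreement between the two settings is counted; the accuracy of either level is a separate matter. This pair's own difference changes by 1.5 kcal/mol between the two settings, outside the rule's 1.2 kcal/mol; the ranking that can be given at B3LYP-D3(BJ)/def2-SVP, with the hydroxymethyl member lower, is too close to call at B3LYP-D3(BJ)/def2-TZVP.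

How often such an estimate holds was counted on some computed cases of the class; for further cases it may hold less often.

With the geometries unchanged, a better level, ωB97M-V/def2-TZVP, gives reaction energies of -35.8 kcal/mol for the methoxy member and -35.6 kcal/mol for the hydroxymethyl member.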